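`C/N=[C:6](/C)[C:4](=[O:8])[O:1]O`

Three bonds have to be dealt with in this step: C6-O1 forms, while C4-C6 breaks and C4-O1 breaks. In the reactant `C/N=[C:6](/C)[C:4](=[O:8])[O:1]O` the carbonyl carbon C4 stands between the imine carbon C6 and the peroxy oxygen O1, and it carries the oxygen O8. When C4 is released from both of these partners it keeps O8 alone and departs as `[O+:8]#[C-:4]`. The oxygen O1, which still bears its hydroxyl group, is then attached to C6, and the second product is `C/N=[C:6](/C)[O:1]O`. The methyl group on C6 and the methyl group on the nitrogen appear unchanged on both sides of the equation. At the saddle point C4, C6 and O1 make up a three-membered ring of reacting atoms, and O8 lies outside that ring. The saddle point and the minima on both sides of it were optimised at B3LYP-D3(BJ)/def2-SVP; each other level enters as a single point on those structures. Two questions are open. How high does the extrusion of C4 from between C6 and O1 stand above the reactant? How far does that height depend on the level that is named with it? A convention comes before any energy: barriers are counted from the minimum at the reactant end of the path; unless something else is named they are given in electronic energy, in the gas phase, at B3LYP-D3(BJ)/def2-SVP. For the climb to the saddle point, the barrier in electronic energy above the minimum at the reactant end of the path in the gas phase, always with the saddle point and the minima on both sides as optimised at B3LYP-D3(BJ)/def2-SVP, comes to 68.4 kcal/mol at B3LYP-D3(BJ)/def2-SVP, 69.3 kcal/mol at B3LYP/def2-SVP and 71.1 kcal/mol at ωB97M-V/def2-TZVP.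

The energy balance between the ends of the path is taken in the same order of levels. At the level of the geometries the step has a reaction energy in electronic energy between the minima at the two ends of the path at B3LYP-D3(BJ)/def2-SVP in the gas phase that comes to 16.3 kcal/mol. The single points then yield a reaction energy in electronic energy between the minima at the two ends of the path at B3LYP/def2-SVP//B3LYP-D3(BJ)/def2-SVP in the gas phase that comes to 15.9 kcal/mol. The third level returns a reaction energy in electronic energy between the minima at the two ends of the path at ωB97M-V/def2-TZVP//B3LYP-D3(BJ)/def2-SVP in the gas phase that comes to 9.2 kcal/mol.

The shifts of the barrier remain. Set against B3LYP-D3(BJ)/def2-SVP, B3LYP/def2-SVP//B3LYP-D3(BJ)/def2-SVP moves the barrier, counted from the minimum at the reactant end of the path, by 0.9 kcal/mol, which counts as about the same, both in electronic energy in the gas phase. Set against B3LYP-D3(BJ)/def2-SVP, ωB97M-V/def2-TZVP//B3LYP-D3(BJ)/def2-SVP raises the barrier, counted from the minimum at the reactant end of the path, by 2.7 kcal/mol, both in electronic energy in the gas phase.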